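`O=C(C(F)(F)F)[C@@H:1]1[CH2:4][C@@H:8]2[CH:2]=[CH:9][C@H:5]1[CH:6]=[CH:7]2>>O=C(C(F)(F)F)[CH:1]=[CH2:4].[cH:8]1[cH:2][cH:9][cH:5][cH:6][cH:7]1`

`Fc1cccc([C@@H:1]2[CH2:4][C@@H:8]3[CH:2]=[CH:9][C@H:5]2[CH:6]=[CH:7]3)c1>>Fc1cccc([CH:1]=[CH2:4])c1.[cH:8]1[cH:2][cH:9][cH:5][cH:6][cH:7]1`

The two reactions shown share their class: either one, taken from left to right as drawn, is a retro-Diels-Alder loss of an alkene from a bicyclooctadiene to an arene.

The trifluoroacetyl member and the 3-fluorophenyl member differ in the one group on C1: a trifluoroacetyl group in the first and a 3-fluorophenyl group in the second. On the left-hand side of each reaction stands one bicyclic molecule, in which the bridgehead atoms C8 and C5 are linked by three bridges of two carbons each: C4 and C1, C2 and C9, C7 and C6. On the right-hand side stand two molecules: benzene, built from C8, C2, C9, C5, C6 and C7, and an alkene built from C1 and C4 that carries the group. Two bonds break in both reactions, C8-C4 and C5-C1. C1-C4 rises to a double bond. C8-C2, C8-C7, C9-C5 and C5-C6 gain double-bond character, and C2-C9 and C6-C7, the two double bonds of the left-hand side, become ring bonds of benzene. On the left-hand side the changed group sits directly on C1, an atom whose bonds change, attached through the carbonyl carbon in the trifluoroacetyl member and through a ring carbon in the 3-fluorophenyl member. On the right-hand side it sits on C1 again, at one end of the new double bond, with C4 as the methylene end. The fluorine atoms lie further off: three on the carbon beyond the carbonyl carbon in the trifluoroacetyl member, and one on the ring in the 3-fluorophenyl member, separated by one ring carbon from the point of attachment.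

The four reaction energies are electronic energies, computed at B3LYP-D3(BJ)/def2-SVP; lower means further towards the negative; at 1.0 kcal/mol or less apart, two reaction energies are too close to call; for both members the reaction energy is taken between the separate, relaxed molecules of the two sides, right-hand side less left-hand side; the same structures, those optimised in the gas phase, are used in both media. The trifluoroacetyl member has a reaction energy of -5.1 kcal/mol in the gas phase, the 3-fluorophenyl member one of -8.6 kcal/mol; the difference comes to 3.5 kcal/mol, and the lower value belongs to the 3-fluorophenyl member. The trifluoroacetyl member's reaction energy in a conductor-like polarizable continuum model of toluene amounts to -6.0 kcal/mol, the 3-fluorophenyl member's to -9.5 kcal/mol; the 3-fluorophenyl member's reaction energy is the lower of the two, by 3.5 kcal/mol. The difference, the 3-fluorophenyl member's reaction energy less the trifluoroacetyl member's, is itself a reaction energy: that of a formal exchange, the 3-fluorophenyl member's reaction run forwards and the trifluoroacetyl member's run backwards. From the gas phase to the conductor-like model of toluene, -0.9 kcal/mol is the shift of the trifluoroacetyl member's reaction energy and -0.9 kcal/mol that of the 3-fluorophenyl member's; the difference is -3.5 kcal/mol both times: unchanged to the tenth. For 62 pairs from 62 reactions of the class, the median shift of a reaction energy is 0.7 kcal/mol in size, the median change of a difference 0.1 kcal/mol; eight in ten differences change by 0.3 kcal/mol or less; ranking is possible in the gas phase for 26 pairs: in the conductor-like model of toluene the ranking comes out the same in 25, opposite in none, too close to call in 1; that count includes this pair. For a pair of the class that was not counted, take the difference in the conductor-like model of toluene to be its value in the gas phase: within 0.3 kcal/mol of that value eight times out of ten; of the 26 ranked pairs the ranking survives in 25; single reaction energies are shifted at least twice as much, 0.7 kcal/mol against 0.1 kcal/mol in the median; whether the continuum model is right in itself, these counts do not say. The rule holds exactly here: the difference is the same to the tenth at both settings; the ranking is the same both times: the 3-fluorophenyl member lies lower in the gas phase and in the conductor-like model of toluene.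

How often such an estimate holds was counted on some computed cases of the class; for further cases it may hold less often.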